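What does a change of calculation do to the barrier of this step, and what do I allow for on a next step of its kind?

Let us begin with the groups that stand on the reacting atoms in the drawing: `C[C:8]#[N+:2][C-:7](c1ccccc1F)[CH:4]=[CH2:3]>>C[C:8]1=[N:2][C:7](c2ccccc2F)=[CH:4][CH2:3]1`. As drawn, from left to right, this step is a 1,5-electrocyclisation of a C-vinyl nitrile ylide.

In the reactant, the reacting atoms run along an open chain in the order C8, N2, C7, C4, C3. C8 carries a methyl group and is joined to N2 by a triple bond. N2 bears the formal positive charge and has two neighbours, C8 and C7. C7 bears the formal negative charge and carries an ortho-fluorophenyl group: the fluorine stands on the ring carbon next to the one bonded to C7. C7 also carries the vinyl group. The inner carbon of that group is C4, with one hydrogen, and its outer carbon is C3, a methylene end. C8 and C3 stand at the two ends of the chain, and as drawn they share no bond.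

Now read across the arrow. One bond forms, C8-C3, and it joins the two ends of the chain. The triple bond C8-N2 becomes a double bond. C4-C3 drops to a single bond. C7-C4 rises to a double bond. The two formal charges are gone on the right-hand side.

The product is a neutral five-membered ring with one nitrogen in it. C8 now bears the methyl group and the new bond to C3, C3 has two hydrogens, and C7 holds the ortho-fluorophenyl group.

Counted from the reactant at its lowest located minimum: electronic energies, gas phase, geometries from B3LYP-D3(BJ)/def2-SVP throughout. 11.3 kcal/mol at B3LYP/def2-SVP, 10.5 kcal/mol at B3LYP-D3(BJ)/def2-SVP: this step's barrier moves by -0.8 kcal/mol between the two. The class's own record, 66 steps computed alike: a median move of -0.8 kcal/mol, eight of ten from -1.5 kcal/mol to -0.2 kcal/mol: this step lies inside that span. Add the class's median to a barrier at B3LYP/def2-SVP: in eight of ten or more of these steps the sum lay within 0.7 kcal/mol of the barrier at B3LYP-D3(BJ)/def2-SVP; on a next step of the class allow for as much. For this step too the sum came within the allowance: 10.5 kcal/mol, 0.0 kcal/mol from its barrier at B3LYP-D3(BJ)/def2-SVP; with nothing added the two barriers lie 0.8 kcal/mol apart; this step is one of the 66 steps counted.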